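Here is the step, and you read it from what sits at its reacting atoms: `COc1ccc([C:7]2=[CH:5][C@H:9](C)[O:1][C:3](=O)[CH2:6]2)cc1>>COc1ccc([C:7](/[CH:5]=[CH:9]\C)=[CH2:6])cc1.O=[C:3]=[O:1]`. As drawn, from left to right, this step is a retro-hetero-Diels-Alder loss of carbon dioxide from a 3,6-dihydro-2-pyranone to a diene.

Look at C9 on the left. It carries a methyl group and one hydrogen, it is the one stereocentre of the molecule, and it is bonded to the ring oxygen O1. O1 is bonded to C3, the carbon of the ester group, which also holds the carbonyl oxygen. What is on the other side of C3? That is C6, a methylene carbon, bonded in turn to C7. C7 bears a phenyl ring with a methoxy group para to it, and a double bond joins C7 to C5. C5 has one hydrogen and closes the six-membered ring by its bond to C9.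

What stands on the right? Two molecules. One is carbon dioxide, made up of C3, O1 and the carbonyl oxygen. The other is an open-chain diene with the methoxyphenyl ring on C7, a methylene end at C6 and the methyl group on C9; C7 and that methyl group are drawn cis across C5-C9.

Which bonds are gone? Two of them: C6-C3 breaks and C9-O1 breaks. And what is new? No two atoms that stood apart on the left are bonded on the right. C6-C7 rises to a double bond, C5-C9 rises to a double bond, and O1-C3 rises to a double bond, whereas C7-C5 drops to a single bond.

A reaction energy is the difference between the separate, relaxed molecules of the two sides; both levels are run on one set of geometries, from B3LYP-D3(BJ)/def2-SVP; the comparison is of electronic energies in the gas phase. At B3LYP-D3(BJ)/def2-SVP this step's reaction energy is 7.3 kcal/mol; at B3LYP-D3(BJ)/def2-TZVP it is 1.1 kcal/mol: a shift of -6.2 kcal/mol. Among the 492 steps counted for this class, the median shift is -6.4 kcal/mol, with eight of ten between -7.1 kcal/mol and -5.9 kcal/mol; this step, one of those counted, lies inside that span. With a further step of this class in hand, the class's rule gives that step's reaction energy at B3LYP-D3(BJ)/def2-TZVP as the one at B3LYP-D3(BJ)/def2-SVP less 6.4 kcal/mol; 0.7 kcal/mol is the margin, as far as that span reaches from the median; that margin is on the change of level alone. For this step the rule yields 7.3 kcal/mol less 6.4 kcal/mol, that is 0.9 kcal/mol, where B3LYP-D3(BJ)/def2-TZVP gives 1.1 kcal/mol; the two values lie 0.2 kcal/mol apart, inside the margin.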